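Two bonds have to be made in `CC[N+:8](=[CH2:4])[O-:1].CC[N:2]=[C:7]=[S:5]>>CC[N:8]1[CH2:4][S:5]/[C:7](=[N:2]/CC)[O:1]1`, C4-S5 and O1-C7, and the drawing has no bond that breaks outright. On the left stands the nitrone `[CH2:4]=[N+:8]([O-:1])CC`: C4 is a methylene carbon doubly bonded to N8, N8 also carries O1 and an ethyl group, and the formal charges sit plus on N8 and minus on O1. Beside it stands the isothiocyanate `CC[N:2]=[C:7]=[S:5]`, in which C7 is doubly bonded to both N2 and S5, and N2 bears the second ethyl group. The new bonds join the partners at two places: C4 to S5, and O1 to C7. C4-N8 drops to a single bond. S5-C7 drops to a single bond. N2-C7 and N8-O1 are drawn alike on the two sides of the arrow. The product `CC/[N:2]=[C:7]1\[O:1][N:8](CC)[CH2:4][S:5]1` is neutral in its drawing and holds a five-membered ring. That ring runs through N8, C4, S5, C7 and O1; N2 lies outside it, doubly bonded to C7.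

The step drawn here, read from left to right, is a 1,3-dipolar cycloaddition of a nitrone to an isothiocyanate. This way round at the carbon-sulfur double bond is one of several ways in which these two partners could add: at either double bond of the isothiocyanate group, and either way round at each; calculation alone does not settle which way such partners take in an experiment.

The structures leave open where the transition state lies, how high it stands and how far the forming bonds have come there. The setting, unless another is named: electronic energy, B3LYP-D3(BJ)/def2-SVP, the gas phase, with a barrier measured from the complex of the two partners. Bond orders are Wiberg bond orders in the IAO basis and charges are IAO charges. The two distances to follow are C4-S5 and O1-C7. 2% of the way along the stretch of the path in which the bonds change, the electronic energy at B3LYP-D3(BJ)/def2-SVP in the gas phase lies 5.3 kcal/mol above the complex of the two partners; C4-S5 measures 2.91 Å (bond order 0.05), O1-C7 measures 2.49 Å (0.06).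

Where does the transition state lie? The transition state comes at 54% of the stretch of the path in which the bonds change. How high is that saddle point? The calculation gives a barrier that comes to 18.1 kcal/mol above the complex of the two partners, in electronic energy at B3LYP-D3(BJ)/def2-SVP in the gas phase. Beside it stands a barrier that comes to 18.5 kcal/mol above the complex of the two partners, in electronic energy at ωB97M-V/def2-TZVP//B3LYP-D3(BJ)/def2-SVP in the gas phase. How far have the two forming bonds come there? At the transition state the two forming bonds stand, on average, at 44% of their change in bond order; under 40% counts as early and over 60% as late, so it is central; the per cent of the stretch measures something else, the place on the way. Along the path the bonds change in one stage.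

The next point of the path is read at the same two bonds, C4-S5 and O1-C7. 99% of the way along the stretch of the path in which the bonds change, the electronic energy at B3LYP-D3(BJ)/def2-SVP in the gas phase lies 1.2 kcal/mol above the complex of the two partners; C4-S5 measures 1.99 Å (bond order 0.87), O1-C7 measures 1.41 Å (0.95). From the point at 99% of that stretch the energy has 3.1 kcal/mol yet to fall to the minimum at the product end of the path. The step has a -1.9 kcal/mol reaction energy between the minima at the two ends of the path, in electronic energy at B3LYP-D3(BJ)/def2-SVP in the gas phase. With the geometries unchanged, a better level, ωB97M-V/def2-TZVP, gives this step a reaction energy of -10.0 kcal/mol.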